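`COC[C@H]1[C@H](C(=O)OC)[C@@:1]2(C)[N:7]=[N:8][C@@H:4]1[N:5]=[N:3]2>>COC[C@H]1[C@H](C(=O)OC)[C:1](C)=[N:7][N:8]=[CH:4]1.[N:5]#[N:3]`

`CC[C@@H]1[C@@H](C(=O)OC)[C@:1]2(C)[N:7]=[N:8][C@H:4]1[N:5]=[N:3]2>>CC[C@@H]1[C@@H](C(=O)OC)[C:1](C)=[N:7][N:8]=[CH:4]1.[N:5]#[N:3]`

The two reactions shown share their class: either one, taken from left to right as drawn, is a retro-Diels-Alder loss of dinitrogen from the bridged adduct of an azine and an alkene or allene.

The single change between the two structures is one group: where the methoxymethyl member has a methoxymethyl group, the ethyl member has an ethyl group. On the left-hand side of each reaction stands one bicyclic molecule with the bridgehead carbons C1 and C4. Three bridges join them: N7 and N8, doubly bonded to each other; N3 and N5, also doubly bonded to each other; and two ring carbons. Of these two, one is bonded to C1 and bears the ester group, and the other is bonded to C4 and bears the changed group. C1 also bears a methyl group, and C4 a hydrogen. On the right-hand side stand two molecules: a six-membered ring of C1, N7, N8, C4 and the two ring carbons, and dinitrogen, made up of N3 and N5. In both members, C1-N3 and N5-C4 break. C1-N7 rises to a double bond, as does C4-N8, and N8-N7 drops to a single bond. N3-N5 is double on the left-hand side and triple on the right-hand side. On both sides the changed group stands on the ring carbon bonded to C4, next to an atom whose bonds change.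

Reaction energies are ranked with their signs, the more negative being the lower, and not ranked at 1.0 kcal/mol or less apart; for both members the reaction energy is taken between the separate, relaxed molecules of the two sides, right-hand side less left-hand side; gas phase and electronic energy are common to the four reaction energies; structures are not part of the comparison: reactants and products are those optimised at B3LYP-D3(BJ)/def2-SVP for both levels.

For the reaction energy at B3LYP-D3(BJ)/def2-SVP the calculation returns -33.6 kcal/mol for the methoxymethyl member and -32.2 kcal/mol for the ethyl member: the methoxymethyl member is lower in reaction energy by 1.4 kcal/mol.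

The methoxymethyl member's reaction energy at ωB97M-V/def2-TZVP amounts to -36.9 kcal/mol, the ethyl member's to -35.5 kcal/mol; the difference comes to 1.4 kcal/mol, and the lower value belongs to the methoxymethyl member.

The difference, the ethyl member's reaction energy less the methoxymethyl member's, is itself a reaction energy: that of a formal exchange, the ethyl member's reaction run forwards and the methoxymethyl member's run backwards.

From B3LYP-D3(BJ)/def2-SVP to ωB97M-V/def2-TZVP, -3.3 kcal/mol is the shift of the methoxymethyl member's reaction energy and -3.3 kcal/mol that of the ethyl member's: the difference stays at +1.4 kcal/mol, the same to the tenth.

In this class, where 416 pairs of 385 reactions are counted, the median sizes are 3.1 kcal/mol for the shift of a reaction energy and 0.2 kcal/mol for the change of a difference; in eight pairs out of ten the change stays at 0.5 kcal/mol or less; 191 pairs can be ranked at B3LYP-D3(BJ)/def2-SVP, and at ωB97M-V/def2-TZVP the ranking is unchanged in 168, reversed in none and lost, as too close, in 23; this pair was itself counted for the class.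

On a further pair from this class, the difference at ωB97M-V/def2-TZVP can be put equal to the one at B3LYP-D3(BJ)/def2-SVP, a rule that is off by 0.5 kcal/mol or less eight times out of ten; the lower member stays the lower in 168 of 191 pairs that can be ranked; one reaction energy alone shifts by 3.1 kcal/mol in the median, at least double the 0.2 kcal/mol of a difference; the accuracy of either level is not what these counts test.

In this pair the difference is the same to the tenth at both settings, within the rule's 0.5 kcal/mol; the methoxymethyl member stays the lower member, at B3LYP-D3(BJ)/def2-SVP and at ωB97M-V/def2-TZVP.

How often such an estimate holds was counted on some computed cases of the class; for further cases it may hold less often.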